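Shown `[C@@H]1(c2nc(C)cc(c2)-c2cn(C)nc2)CN(CC1)C([c:6]1[nH]n[c:5]([cH:8]1)CCC)=O.[CH3:3]>>c1(-c2cc(nc(c2)[C@H]2CCN(C(=O)[C:6]3[C@H:8]([C:5](=NN3)CCC)[CH3:3])C2)C)cnn(C)c1`, the forecaster thought of methyl addition to benzene.

The change drawn is an attack of a small carbon radical at a ring carbon of a five-membered aromatic ring.

What can be read off the drawing? C8 is the ring carbon that bears hydrogen, and it lies between C5, which bears the propyl group, and C6, which bears the carboxamide group. The bond C8-C3 forms, and in the product C8 carries the new methyl group beside its hydrogen. The product is drawn with a carbon-nitrogen double bond at C5 and an unpaired electron on C6.

What would set the height of the barrier? The forecaster reasoned that this ring would lose less stabilisation than benzene at the saddle point. It reasoned that the amide carbonyl and the neighbouring ring nitrogen should stabilise the developing radical at C6. The forecaster judged that only part of this would be felt at an early transition state. The forecaster expected a barrier slightly below the one for benzene.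

How long should the forming bond be? The forecaster expected the step to release energy. It reasoned that an early transition state would keep the forming bond long. The forecaster expected a length typical of methyl additions to aromatic carbons. It assumed that the ring would pyramidalise only slightly at that point.

What has to be known before any energy can be read? Values are gas-phase electronic energy, counted from the isolated molecules. Both geometries and energies are those of OrbMol v2, a neural network potential.

What is the barrier? The calculation shows a barrier of 10.0 kcal/mol. The blind guess of 8.5 kcal/mol for the barrier ended up 1.5 kcal/mol too low. The barrier is that of a single starting conformer.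

And the energy of the step as a whole? Next comes a reaction energy that comes to -18.2 kcal/mol between the isolated, relaxed molecules of both sides.

What of the ring bonds at C8? The C5 side shows C5-C8 at 1.41 Å in the path's first minimum, C5-C8 at 1.44 Å at the saddle and C5-C8 at 1.52 Å at the path's product end. The C6 side shows C8-C6 at 1.38 Å at the path's reactant end, C8-C6 at 1.41 Å at the transition state and C8-C6 at 1.50 Å in the path's last minimum.

That leaves the new bond, and the computation returns C8-C3 measuring 1.54 Å at the end of the path and C8-C3 at 2.16 Å at the saddle. The guess of 2.30 Å for C8-C3 ended up 0.14 Å too long. The potential mimics ωB97M-V/def2-TZVPD. The energy of the separated reactants was raised by four tenths of a kcal/mol, to agree with DFT on similar steps.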